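Student: If somebody sees only the drawn structures of this cyano shift, how close can a guess at the transition state come?

Tutor: Begin with what the forecaster could see. It had the reactant `C=[C:2]([C:4]#N)/[C:7](N)=[N:1]/C` and the product `C=[C:2]=[C:7](N)[N:1](C)[C:4]#N`, the list of bonds that change, and the method to be used. It had no energy, no distance and no bond order. The drawings show a cyano group whose carbon C4 sits on C2. N1 is the imine nitrogen and bears a methyl group. C7 lies between C2 and N1 and carries the amino group. In the step N1-C4 forms and C2-C4 breaks. Written as a cycle, N1, C4, C2 and C7 make a ring of four atoms.

From this the forecaster pictured a bridged arrangement in which C4 would be partly bonded to C2 and to N1 at once. It reasoned that the cyano carbon could hold negative charge spread onto the nitrile nitrogen, and that this should make the group a good migrating group. The forecaster thought that the amino group on C7 would make N1 nucleophilic toward C4, and that the terminal methylene on C2 would let the growing allene take up the electrons left behind. It expected these effects to ease the shift, while the tight bridge and the lost conjugation of the nitrile with the alkene should keep a cost in place. The forecaster assumed that C4 would have to be about equally distant from C2 and N1, so it expected a central transition state. It guessed that both partial bonds would be stretched, with the one to nitrogen expected to be marginally the shorter.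

Now the geometry. At the saddle point the calculation gives 1.44 Å for N1-C4 and 1.96 Å for C2-C4 at the transition state, and the vibration along the path is a single imaginary frequency of 410i cm-1. To follow the bonding we need a convention: bond orders are Wiberg bond orders in the IAO basis and charges are IAO charges, at B3LYP-D3(BJ)/def2-SVP. On that scale N1-C4 has made 79% of its change in bond order at the transition state, and C2-C4 has made 59% of its change in bond order. As for the course of the path, the path has a single stage.

For the energies, the level is ωB97M-V/def2-TZVP//B3LYP-D3(BJ)/def2-SVP in the gas phase and the energies are given in electronic energy, unless something else is named; a barrier is counted from the minimum at the reactant end of the path. The calculation gives a 65.4 kcal/mol barrier in electronic energy above the minimum at the reactant end of the path at ωB97M-V/def2-TZVP//B3LYP-D3(BJ)/def2-SVP in the gas phase. For the whole step it gives a reaction energy of 31.4 kcal/mol in electronic energy between the minima at the two ends of the path at ωB97M-V/def2-TZVP//B3LYP-D3(BJ)/def2-SVP in the gas phase.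

Then the guesses, one by one. On the new bond, the blind forecast of 2.02 Å for N1-C4 at the transition state came out 0.58 Å too long. On the bond that is given up, the forecast of 2.08 Å for C2-C4 came out 0.12 Å too long, which counts as a hit. On where the saddle point lies along the path, the blind forecast that the transition state would be central does not hold: this is a late transition state. On the height of the climb, the blind forecast of 36.0 kcal/mol for the barrier in electronic energy above the minimum at the reactant end of the path at ωB97M-V/def2-TZVP//B3LYP-D3(BJ)/def2-SVP in the gas phase came out 29.4 kcal/mol too low.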